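Step to work through: `C[CH:3]=[C:8](O)O.[H]/N=[C:6](/C)[NH2:7]>>[H]/N=[C:6](/C)[CH:3](C)[C:8](O)(O)[NH2:7]`.

The forecaster thought of a four-centre rearrangement at first sight of these structures. It reasoned that C3 should attack C6, while N7 would detach from C6 and bond to C8. The forecaster reasoned that the two hydroxyl groups on C8 should make C3 the nucleophilic end.

Reading the drawing itself: C3 carries a methyl group and is double-bonded to C8, and C8 carries two hydroxyl groups. C6 carries a methyl group, the imine nitrogen and N7, which is an amino group. In the product, C6 keeps its imine nitrogen and its methyl group and is bonded to C3, and C8 carries N7 and both hydroxyl groups. So C6-C3 and N7-C8 form, C6-N7 breaks, and C8-C3 drops to a single bond. The transition state has C6, N7, C8 and C3 in a ring of four atoms.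

The forecaster judged that a four-membered arrangement would force poor orbital overlap. It reasoned that the carbon-nitrogen bond of the amidine unit should be expensive to sever. It expected C6 to be a poor electrophile, since the amino group would already be donating into it. It thought the new carbon-carbon bond should repay little early on. The forecaster expected the hydroxyl groups on C8 to help, since they should let C8 accept the incoming nitrogen. The forecaster concluded that the costs should outweigh this help. From all this it guessed a single figure for the barrier. For the geometry, it expected a central transition state, balanced between breaking and forming. It expected C6-N7 to be stretched and N7-C8 to be the longer of the two.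

Now the calculation, item by item. Names for these notes: partner A is `[H]/N=[C:6](/C)[NH2:7]`, which bears C6 and N7, and partner B is `C[CH:3]=[C:8](O)O`, which bears C3 and C8. Unless something else is named, an energy here is an electronic energy at ωB97M-V/def2-TZVP on geometries from B3LYP-D3(BJ)/def2-SVP in the gas phase, and a barrier is counted from the complex of the two partners.

How do the frontier orbitals of the two partners line up? Across the pair, the gap from the HOMO of partner B to the LUMO of partner A at B3LYP-D3(BJ)/def2-SVP, 6.5 eV, is smaller than the gap from the HOMO of partner A to the LUMO of partner B at B3LYP-D3(BJ)/def2-SVP, 7.5 eV. Next, where the electrons go. The charges are IAO charges and the bond orders are of Wiberg's kind, in the IAO basis, at B3LYP-D3(BJ)/def2-SVP. Between the two molecules, partner B has given up 0.28 e of charge at the transition state, and partner A has taken up 0.28 e of charge at the transition state. Inside the ring, the path takes us from C8 with a charge of 0.37 e at the reactant end of the path to C8 with a charge of 0.51 e at the transition state. The neighbouring ring atom goes from C3 with a charge of -0.26 e at the reactant end of the path to C3 with a charge of -0.22 e at the transition state.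

What does it cost to bring the two molecules into their saddle-point shapes? That bill is the place to begin on energies, and the electronic distortion energy of partner A at B3LYP-D3(BJ)/def2-SVP in the gas phase, 46.9 kcal/mol, is larger than that of partner B, 25.0 kcal/mol. Against the bill stands an electronic interaction energy of -22.4 kcal/mol between the two distorted partners at the transition state at B3LYP-D3(BJ)/def2-SVP in the gas phase.

Now the height of the climb itself. The barrier in electronic energy above the complex of the two partners in the gas phase, always with the saddle point and the minima on both sides as optimised at B3LYP-D3(BJ)/def2-SVP, comes to 57.9 kcal/mol at B3LYP-D3(BJ)/def2-SVP, 59.6 kcal/mol at M06-2X/def2-TZVP and 57.9 kcal/mol at ωB97M-V/def2-TZVP. The blind forecast of 42.0 kcal/mol for the barrier in electronic energy above the complex of the two partners at ωB97M-V/def2-TZVP//B3LYP-D3(BJ)/def2-SVP in the gas phase was 15.9 kcal/mol too low. The step carries a reaction energy in electronic energy between the minima at the two ends of the path at ωB97M-V/def2-TZVP//B3LYP-D3(BJ)/def2-SVP in the gas phase that comes to -15.7 kcal/mol, and the path has a single stage.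

On to the geometry, one bond at a time, with the nitrogen's move taken up here. For the bond that breaks, the path runs from a C6-N7 distance of 1.39 Å at the reactant end of the path to a C6-N7 distance of 1.58 Å at the transition state. The forecast of 2.02 Å for C6-N7 was 0.44 Å too long. On the nitrogen's new partner, the product end holds an N7-C8 distance of 1.44 Å at the product end of the path, and the saddle point has an N7-C8 distance of 1.98 Å at the transition state. The forecast of 2.12 Å for N7-C8 was 0.14 Å too long, which counts as a hit. For the new carbon-carbon bond, the optimised structure has a C6-C3 distance of 1.72 Å, on the way to a C6-C3 distance of 1.53 Å at the product end of the path.

How far have the bonds come? The saddle point has C6-C3 with a bond order of 0.70 at the transition state, N7-C8 with a bond order of 0.41 and C6-N7 with a bond order of 0.78. The fourth side of the ring is C8-C3 with a bond order of 1.06. In terms of progress, C6-C3 has covered 72% of the way to its product bond order, N7-C8 has covered 40% of the way to its product bond order and C6-N7 has covered 32% of the way to its product bond order. At the transition state, C6-C3 is further along than C6-N7, and along the path C6-C3 changes before N7-C8. The three forming and breaking bonds have made 48% of their change in bond order on average at the transition state. The blind forecast that the transition state would be central holds: this is a central transition state.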